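`N(C)(C)Cc1c[c:7]c(OC[CH:9]=[CH2:5])c(n1)S[C@H]1[C@H](O)[C@@H]([C@@H](OC)O[C@@H]1CO)O`

Student: What happens when the radical carbon on this pyridine ring meets the allyl group next door?

Tutor: How close do C5 and C7 stand at the transition state, and how high is the climb to reach it? Begin with the structures: `N(C)(C)Cc1c[c:7]c(OC[CH:9]=[CH2:5])c(n1)S[C@H]1[C@H](O)[C@@H]([C@@H](OC)O[C@@H]1CO)O>>[C@@H]1(Sc2nc(CN(C)C)c[c:7]3[CH2:5][CH:9]COc23)[C@H](O[C@H](OC)[C@@H](O)[C@H]1O)CO`.

Read the left side atom by atom. C7 is the ring carbon that carries the radical centre and no hydrogen. One neighbour of C7 is a ring carbon with a hydrogen; the other bears the oxygen of the allyl ether. From that oxygen a methylene group leads to C9, and C9 is double-bonded to the terminal C5. The next ring carbon around bears the sulfur that links the ring to the sugar, and the dimethylaminomethyl group sits on the far side of the ring nitrogen.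

In kind, the step is an attack of an aryl radical on an allyl group that makes a six-membered ring.

One bond forms, C5-C7, and it closes the new ring. C5-C9 falls to a single bond, and in the product C9 carries the radical centre. Two questions are open. How far apart are C5 and C7 at the saddle point? And how much has C5-C9 changed in that structure?

The optimised transition state has C5-C7 at 2.31 Å at the transition state, beside C5-C9 measuring 1.35 Å at the saddle. For comparison, the reactant has a C5-C9 separation of 1.32 Å at the path's start. The product has C5-C9 of length 1.48 Å in the path's last minimum, together with C5-C7 of length 1.51 Å at the path's product end.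

Now the energies: numbers mean gas-phase electronic energy, counted from the path's first minimum. OrbMol v2 (a neural network potential) gave energies and structures. How high is the climb? This step has a 7.4 kcal/mol barrier. And where do the two sides stand against each other? The calculation gives a -38.6 kcal/mol reaction energy between the path's two minima. The barrier rests on a single starting conformer. The potential was trained to match ωB97M-V in def2-TZVPD.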